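Notes for later, structures first: `F[C:5]([CH:7]=[CH2:1])=[CH2:3].CO/[CH:2]=[CH:4]/C#N>>CO[C@H:2]1[CH2:3][C:5](F)=[CH:7][CH2:1][C@@H:4]1C#N`. On the diene, fluorine sits on C5, next to the methylene end C3, while C7 carries only hydrogen and is bonded to the methylene end C1. On the dienophile, C2 carries the methoxy group and C4 carries the cyano group. Two bonds form, C1-C4 and C3-C2, and they close a ring of six atoms. C7-C5 rises to a double bond, while C1-C7, C5-C3 and C4-C2 each drop to a single bond.

As drawn, from left to right, this step is a Diels-Alder reaction.

Now what one would expect from the structures alone. The forecaster reasoned that the methoxy group on C2 should dampen the activating effect of the cyano group on C4. It expected moderate activation at best, and it expected the diene to pay for adopting its reactive conformer as well. The forecaster assumed that the fluorine on C5 would change the reactivity very little. The forecaster concluded that the barrier should sit somewhat above that of a simple acrylonitrile addition. The forecaster reasoned that turning two pi bonds into two sigma bonds should dominate the reaction energy. It thought that the substituents and the fluorine should change that very little.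

So how high is the climb? Energies are given in electronic energy at ωB97M-V/def2-TZVP//B3LYP-D3(BJ)/def2-SVP in the gas phase and a barrier is counted from the separated molecules, unless something else is named. The path computed for this step runs through the endo saddle point. The calculation arrives at a barrier of 25.8 kcal/mol at ωB97M-V/def2-TZVP//B3LYP-D3(BJ)/def2-SVP in the gas phase, in electronic energy, above the separated molecules. The blind forecast of 24.0 kcal/mol for the barrier in electronic energy above the separated molecules at ωB97M-V/def2-TZVP//B3LYP-D3(BJ)/def2-SVP in the gas phase came out 1.8 kcal/mol too low, which counts as a hit.

Next, the starting point of the count. The two partners can also sit together as a complex, and counting from that minimum gives a barrier of 26.6 kcal/mol at ωB97M-V/def2-TZVP//B3LYP-D3(BJ)/def2-SVP in the gas phase, in electronic energy, above the complex of the two partners. The level used for the geometries has its own gap between the two zeros: counted from the complex of the two partners the barrier in electronic energy at B3LYP-D3(BJ)/def2-SVP in the gas phase is 2.5 kcal/mol higher than counted from the separated molecules. One caution: in a basis of this size each partner borrows the other's basis functions once the two are close, which lowers the complex and the transition state by a few kcal/mol against the separated molecules (basis-set superposition).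

Now the level of theory, with the geometries kept fixed throughout. Side by side, the barrier in electronic energy above the separated molecules in the gas phase, always with the saddle point and the minima on both sides as optimised at B3LYP-D3(BJ)/def2-SVP, comes to 20.1 kcal/mol at B3LYP-D3(BJ)/def2-SVP, 25.2 kcal/mol at M06-2X/def2-TZVP, 20.4 kcal/mol at PBE0-D3(BJ)/def2-TZVP and 25.8 kcal/mol at ωB97M-V/def2-TZVP. Taking one pair, going from B3LYP-D3(BJ)/def2-SVP to M06-2X/def2-TZVP//B3LYP-D3(BJ)/def2-SVP, in electronic energy in the gas phase, raises the barrier, counted from the separated molecules, by 5.1 kcal/mol. For another pair, going from B3LYP-D3(BJ)/def2-SVP to PBE0-D3(BJ)/def2-TZVP//B3LYP-D3(BJ)/def2-SVP, in electronic energy in the gas phase, moves the barrier, counted from the separated molecules, by 0.3 kcal/mol: the two values count as about the same.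

Last, where the step leads. The path ends with a -40.3 kcal/mol reaction energy at ωB97M-V/def2-TZVP//B3LYP-D3(BJ)/def2-SVP in the gas phase, in electronic energy, between the minima at the two ends of the path. The geometry level gives a -35.8 kcal/mol reaction energy at B3LYP-D3(BJ)/def2-SVP in the gas phase, in electronic energy, between the minima at the two ends of the path. The step also has a -41.1 kcal/mol reaction energy at ωB97M-V/def2-TZVP//B3LYP-D3(BJ)/def2-SVP in the gas phase, in electronic energy, between the separate, relaxed molecules of the two sides. The blind forecast of -40.0 kcal/mol for the reaction energy in electronic energy between the separate, relaxed molecules of the two sides at ωB97M-V/def2-TZVP//B3LYP-D3(BJ)/def2-SVP in the gas phase came out 1.1 kcal/mol too high, which counts as a hit.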